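`CC(C)(C)[N+:7]([B-:1](Cl)(Cl)[CH2:5][CH:4]=[CH2:8])=[CH2:3]>>CC(C)(C)[N:7]([B:1](Cl)Cl)[CH2:3][CH2:8][CH:4]=[CH2:5]`

`COC[N+:7]([B-:1](Cl)(Cl)[CH2:5][CH:4]=[CH2:8])=[CH2:3]>>COC[N:7]([B:1](Cl)Cl)[CH2:3][CH2:8][CH:4]=[CH2:5]`

The pair shown is made of two reactions of a single class: each time, from left to right as drawn, a transfer of the allyl group from boron to the imine carbon within the adduct of an allylborane with an imine, over a ring of six, giving an aminoborane.

The tert-butyl member and the methoxymethyl member share the same six labelled atoms, B1, C5, C4, C8, C3 and N7, and the same changes among them. On the left-hand side of each reaction stands one molecule, with a formal negative charge on B1 and a formal positive charge on N7. B1 carries two chlorine atoms, N7 and an allyl group bound through C5, whose double bond lies between C4 and C8. N7 is joined to the methylene carbon C3 by a double bond. On the right-hand side stands one neutral aminoborane with no formal charges: B1 bears the two chlorine atoms and N7, and N7 bears a four-carbon chain running C3, C8, C4, C5. The right-hand side has a new bond, C8-C3, and C5-B1 is gone. C4-C5 rises to a double bond, while C8-C4 and N7-C3 each drop to a single bond. The one group changed is the substituent on N7: tert-butyl in the tert-butyl member, methoxymethyl in the methoxymethyl member. On both sides it sits directly on N7, an atom whose bonds change. The oxygen of the methoxymethyl group stands two bonds from N7.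

Both reaction energies are defined alike: the difference between the reactant and the product, each at its lowest located minimum, with the left-hand side subtracted; two reaction energies within 1.0 kcal/mol of each other are too close to call; otherwise the more negative one is named as the lower; the level B3LYP-D3(BJ)/def2-SVP and electronic energy are common to the four reaction energies; the four numbers rest on the structures optimised in the gas phase.

Taken in the gas phase, the reaction energy is -17.8 kcal/mol in the tert-butyl member's case and -22.9 kcal/mol in the methoxymethyl member's: the methoxymethyl member is lower in reaction energy by 5.1 kcal/mol.

For the reaction energy in a conductor-like polarizable continuum model of toluene the calculation returns -15.1 kcal/mol for the tert-butyl member and -20.0 kcal/mol for the methoxymethyl member; the difference comes to 4.9 kcal/mol, and the lower value belongs to the methoxymethyl member.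

On paper, the methoxymethyl member's reaction forwards and the tert-butyl member's backwards add up to an exchange, whose energy is the methoxymethyl member's reaction energy less the tert-butyl member's.

The step from the gas phase to the conductor-like model of toluene changes the reaction energy of the tert-butyl member by +2.7 kcal/mol and that of the methoxymethyl member by +2.9 kcal/mol; the difference was -5.1 kcal/mol and becomes -4.9 kcal/mol: a change of 0.2 kcal/mol.

From 134 reactions of this class 182 pairs were formed and counted: 0.3 kcal/mol is the median size of a difference's change, 3.0 kcal/mol that of a reaction energy's shift; in eight pairs out of ten the change is 0.6 kcal/mol or less; for the 102 pairs that can be ranked in the gas phase, the ranking in the conductor-like model of toluene is the same in 95, reversed in none and too close to call in 7; the pairs counted for the class include this pair.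

On a further pair from this class, carry the difference in the gas phase over unchanged; eight times out of ten the difference in the conductor-like model of toluene lies within 0.6 kcal/mol of that; the ranking is kept in 95 of 102 ranked pairs; a difference changes by 0.3 kcal/mol in the median, a reaction energy on its own shifts by 3.0 kcal/mol: at least twice as much; what is measured is the change of medium, not the error of the continuum model.

This pair: a change of 0.2 kcal/mol in the difference, within the 0.6 kcal/mol that covers eight pairs in ten; and the methoxymethyl member keeps the lower reaction energy from the gas phase to the conductor-like model of toluene.

How often such an estimate holds was counted on some computed cases of the class; for further cases it may hold less often.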